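In `C[C:4](/[CH:7]=[C:2](/C1CC1)[CH:5]=[CH2:1])=[C:8]=O>>C[C:4]1=[CH:7][C:2](C2CC2)=[CH:5][CH2:1][C:8]1=O`, the reacting ends are C8 and C1. C8 is the ketene carbon: it carries the oxygen and is double-bonded to C4, which holds a methyl group. C1 is a terminal methylene, double-bonded to C5, a carbon with one hydrogen. As drawn, from left to right, this step is a six-electron ring closure of a dienylketene to a cyclohexa-2,4-dienone. The reactant is an open chain of six carbons running from C8 to C1, with another double bond at C7-C2. C7 carries one hydrogen, and C2 carries a cyclopropyl group. The product is a six-membered ring of those same carbons, a ketone in which C8 is the carbonyl carbon, bonded to C4 and C1, and C1 is a ring methylene. The drawing shows one new bond, C8-C1, and no bond that breaks. The double bonds change places: C4-C7 and C2-C5 each rise to a double bond, while C8-C4, C7-C2 and C5-C1 each drop to a single bond. Electronic energies in the gas phase are used throughout; reaction energies are differences between the reactant and the product, each at its lowest located minimum; only the level of the energy changes: the geometries are those of B3LYP-D3(BJ)/def2-SVP. This step's reaction energy reads -31.3 kcal/mol at B3LYP-D3(BJ)/def2-SVP and -28.2 kcal/mol at B3LYP-D3(BJ)/def2-TZVP, a shift of +3.1 kcal/mol. In this class, with 127 steps counted, shifts run from +2.5 kcal/mol to +4.2 kcal/mol in eight cases of ten, with a median of +3.3 kcal/mol; this step is among those counted and lies inside that span. On a further step of the class, the estimate of the reaction energy at B3LYP-D3(BJ)/def2-TZVP is the value at B3LYP-D3(BJ)/def2-SVP plus 3.3 kcal/mol, usually to within 0.9 kcal/mol, that span's farthest reach from its median; the margin is on the shift between the two levels alone, not on how accurate either level is. On this step: -31.3 kcal/mol plus 3.3 kcal/mol gives -28.0 kcal/mol; the value computed at B3LYP-D3(BJ)/def2-TZVP is -28.2 kcal/mol, a gap of 0.2 kcal/mol, inside the margin.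

How often such an estimate holds was counted on some computed cases of the class; for further cases it may hold less often.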